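Notes for later, the azide on the pyridine ring.

Start with the drawing: `CC(C)Oc1cc[c:5]([N:1]=[N+:6]=[N-:3])[n:2]c1>>CC(C)Oc1cc[c:5]2[n:1][n:6][n:3][n:2]2c1`. The reactant `CC(C)Oc1cc[c:5]([N:1]=[N+:6]=[N-:3])[n:2]c1` is a pyridine ring with two substituents. The azide group sits on C5 through N1, and the chain runs from N1 over N6 to the terminal N3. The ring nitrogen N2 is the direct neighbour of C5, so the carbon that carries the azide group stands right next to the ring nitrogen. The isopropoxy group sits on the ring carbon across from C5. That carbon carries the same group in both drawings, and it is none of the labelled atoms. As drawn, the reactant has a formal plus on N6 and a formal minus on N3, and the product `CC(C)Oc1ccc2nnnn2c1` is drawn with no formal charges.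

As drawn, from left to right, this step is an azide-tetrazole ring closure.

Now compare the two sides atom by atom. On the left, N2 and N3 have no bond between them. On the right they are bonded, so N2-N3 is the new bond. The product has a five-membered ring fused to the six-membered ring. Its atoms are C5, N1, N6, N3 and N2. Nothing is marked as breaking. N1 keeps C5 and N6 as neighbours on both sides, and N6 keeps N1 and N3.

Charges are IAO charges and bond orders are Wiberg bond orders in the IAO basis. By these computed bond orders, C5-N1 and N6-N3 also belong to the bonds that change.

So what is open? Where on the path does the transition state lie? How high is the barrier? How far has the new bond come at the top? Do the bonds change in one stage or in several? And where does the far end of the path stand relative to the reactant end?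

The level is B3LYP-D3(BJ)/def2-SVP in the gas phase and the energies are given in electronic energy, unless something else is named; a barrier is counted from the minimum at the reactant end of the path.

Now walk along the path. The pair to watch at the top of the climb is N2 and N3, the two atoms that have to end up bonded. In the calculation, at 48% of the stretch of the path in which the bonds change the electronic energy at B3LYP-D3(BJ)/def2-SVP in the gas phase is 20.8 kcal/mol above the minimum at the reactant end of the path, with N2-N3 at 1.97 Å (bond order 0.46). The transition state lies at 48% of the stretch of the path in which the bonds change, and judged by how far the bond changes have come, the transition state is early.

Next, the height of that top. The step has a barrier in electronic energy above the minimum at the reactant end of the path at B3LYP-D3(BJ)/def2-SVP in the gas phase that comes to 20.8 kcal/mol. Beside it stands a barrier in electronic energy above the minimum at the reactant end of the path at ωB97M-V/def2-TZVP//B3LYP-D3(BJ)/def2-SVP in the gas phase that comes to 20.1 kcal/mol.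

What about the course of the bond changes over the whole stretch? Along the path the bonds change in one stage. And where along that stretch does the new bond reach its midpoint? N2-N3 is half changed at 60% of the stretch of the path in which the bonds change.

Now go to the far edge of that stretch and read the same pair of atoms again, N2 and N3 in the new ring. At 100% of the stretch of the path in which the bonds change the electronic energy at B3LYP-D3(BJ)/def2-SVP in the gas phase is 5.0 kcal/mol above the minimum at the reactant end of the path, with N2-N3 at 1.42 Å (bond order 1.13).

At 100% of that stretch the path is not yet at its end: the energy there lies 4.1 kcal/mol above the minimum at the product end of the path. The step has a 0.9 kcal/mol reaction energy in electronic energy between the minima at the two ends of the path at B3LYP-D3(BJ)/def2-SVP in the gas phase. On the same geometries the more reliable ωB97M-V/def2-TZVP gives this step a reaction energy of -5.3 kcal/mol. In electronic energy the step is therefore downhill, not uphill.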